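`[H]/N=[C:1](/N)[CH2:4][CH:7]=[O:3].C[OH:2]`

Which bonds have to be made and broken among C1, C4, C7, O2, O3 and H2 in `[H]/N=[C:1](/N)[CH2:4][CH:7]=[O:3].C[OH:2]>>[H]/N=[C:1](/N)[CH:7]([OH:3])[CH2:4][O:2]C`? The steps classed with this one are steps that start from two molecules, taken from a public data set and computed anew; they share one pattern of bonds with it: a carbon-carbon bond forms, a carbon-oxygen bond forms, a hydrogen-oxygen bond forms, a carbon-carbon bond breaks, a hydrogen-oxygen bond breaks and a carbon-oxygen double bond becomes a single bond. The class takes in which changing bonds share an atom and leaves out all else in a structure; in size the members go up to 10 non-hydrogen atoms.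

What are the two molecules? One is methanol, whose O2 carries a methyl group and H2. The other is a chain of three carbons. C7 is an aldehyde carbon, double-bonded to O3 and bearing one hydrogen. C4 is a methylene group joined to C7 and C1. C1 is an amidine carbon, with an imine nitrogen that bears a hydrogen and an amino group.

How do the named atoms change partners? C1 shifts from C4 to C7, with both nitrogens on it: C4-C1 breaks and C7-C1 forms. O2 takes the open place on C4: C4-O2 forms. H2 passes from O2 to O3: O2-H2 breaks, O3-H2 forms, and C7-O3 drops to a single bond.

What shape do the reacting atoms take at the saddle point? C7, C1, C4, O2, H2 and O3 form a ring of six atoms.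

What is new in the product? C7 now bears the amidine carbon and a hydroxyl group, and C4 bears a methoxy group.

Barriers from the separated molecules, in electronic energy, in the gas phase, on geometries optimised at B3LYP-D3(BJ)/def2-SVP. Between M06-2X/def2-TZVP and ωB97M-V/def2-TZVP this step's barrier moves by -0.2 kcal/mol: from 63.0 kcal/mol to 62.8 kcal/mol. Among the 33 steps of its class computed alike the median move is -0.2 kcal/mol; between -0.8 kcal/mol and +0.6 kcal/mol lie eight of ten: this step lies inside that span. A small median move, -0.2 kcal/mol: the allowance is what to mind; for a next step computed alike expect the barrier at ωB97M-V/def2-TZVP within 0.8 kcal/mol of its barrier at M06-2X/def2-TZVP plus the class's median: eight of ten or more of the counted steps lay inside. This step's own barriers, 63.0 kcal/mol at M06-2X/def2-TZVP and 62.8 kcal/mol at ωB97M-V/def2-TZVP, differ by 0.2 kcal/mol; once the median is added the distance is 0.0 kcal/mol (the sum: 62.8 kcal/mol): within the allowance. This step is itself among the 33 steps counted.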